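Which bonds have to be made and broken in `CC(C)C[C@:5]1(C(F)(F)F)[CH2:8][C:7](=O)[O:9]1>>CC(C)C[C:5](C(F)(F)F)=[O:9].O=[C:7]=[CH2:8]`, and what becomes of each reacting atom?

The step drawn here, read from left to right, is a [2+2] cycloreversion of a beta-lactone to a ketene and a carbonyl compound.

Two bonds break, C8-C5 and O9-C7, and no two atoms that stand apart on the left side are joined on the right side. The left side is one molecule, the beta-lactone `CC(C)C[C@:5]1(C(F)(F)F)[CH2:8][C:7](=O)[O:9]1`, whose four-membered ring is made up of C5, C8, C7 and O9. The right side is two molecules: the carbonyl compound `CC(C)C[C:5](=[O:9])C(F)(F)F` and the ketene `[CH2:8]=[C:7]=O`. Cutting the ring at C8-C5 and O9-C7 leaves C5 with O9 in one fragment and C7 with C8 in the other. What is new on the product side lies in the two bonds that remain: C5-O9, single in the ring, rises to a double bond, and C8-C7, single in the ring, rises to a double bond. C5 carries a trifluoromethyl group and an isobutyl group. On the left side it is drawn as a stereocentre with a defined configuration, and on the right side it is the carbonyl carbon, with no configuration to draw. C7 carries a carbonyl oxygen on the left side, and in the ketene it has two double bonds, one to that oxygen and one to C8. C8 is a methylene carbon.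

Everything here is at B3LYP-D3(BJ)/def2-SVP in the gas phase, the geometries and harmonic frequencies too; both reaction energies are taken between the separate, relaxed molecules of the two sides, the reactant side's energy being taken off the product side's; the class is one in which one molecule becomes two; each species counts as an ideal gas at 1 atm, 298.15 K. This step's reaction energy is 32.1 kcal/mol in electronic energy and 13.6 kcal/mol in free energy: a correction of -18.5 kcal/mol. -14.7 kcal/mol is the entropy term by itself: splitting one molecule into two trades vibration for translation and rotation; the remaining -3.8 kcal/mol of the correction comes from zero-point energy and thermal enthalpy. Across all classes, over 8,144 computed steps in which one molecule becomes two (none larger than 24 non-hydrogen atoms), the corrections centre on a median of -15.1 kcal/mol, with four in five between -17.1 kcal/mol and -13.3 kcal/mol; a step of an unknown class can go by this: take 15.1 kcal/mol off its electronic reaction energy, give or take 2.0 kcal/mol. That margin comes from the steps counted, most of which lose a small molecule, and does not hold for every class: many steps that split a molecule take off about 18 kcal/mol. Set apart as this class, 167 counted steps show a median correction of -17.5 kcal/mol, with -18.4 kcal/mol to -16.9 kcal/mol for four in five; this step lies under that range. Knowing the class sharpens the estimate: take 17.5 kcal/mol off the electronic reaction energy of a further step to reach the one in free energy, margin 0.9 kcal/mol, that range's farthest reach from its median; both margins are on the correction between the two kinds of energy, neither on the level's own error. On this step the coarser rule gives 17.0 kcal/mol against 13.6 kcal/mol computed: 3.4 kcal/mol apart, outside the coarser rule's margin of 2.0 kcal/mol. With the class's median instead, 32.1 kcal/mol less 17.5 kcal/mol makes 14.6 kcal/mol, 1.0 kcal/mol away from the computed 13.6 kcal/mol, outside the class's margin of 0.9 kcal/mol; of the two the class's rule lands nearer.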